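`C[N+:7](=[CH2:4])[N-:1]C(=O)C(F)(F)F.CNC(=O)[CH:5]=[CH2:8]>>CNC(=O)[C@H:5]1[CH2:4][N:7](C)[N:1](C(=O)C(F)(F)F)[CH2:8]1`

`C[N+:7](=[CH2:4])[N-:1]C(=O)C(F)(F)F.C1CC1[CH:5]=[CH2:8]>>C[N:7]1[CH2:4][C@H:5](C2CC2)[CH2:8][N:1]1C(=O)C(F)(F)F`

The two reactions drawn here belong to one class: read from left to right, each is a 1,3-dipolar cycloaddition of an azomethine imine to an alkene.

One group is the whole change between the two drawings: the methylcarbamoyl member has a methylcarbamoyl group on C5, and the cyclopropyl member has a cyclopropyl group there. C5 is one of the reacting atoms, so the changed group sits directly on an atom that gains a bond. In the methylcarbamoyl member, the group is attached through its carbonyl carbon, and its nitrogen carries a methyl group and a hydrogen. In the cyclopropyl member, the group is attached through one carbon of a three-membered ring.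

The dipole is the same molecule in both. Its methylene end, C4, is double-bonded to N7, which has a positive formal charge and carries a methyl group. N7 is also bonded to N1, which has a negative formal charge and carries a trifluoroacetyl group. The alkene partner has a terminal methylene, C8, double-bonded to C5.

In both reactions, two bonds form: C4-C5 and N1-C8. C4-N7 drops to a single bond, and C5-C8 drops to a single bond. Each product is a saturated five-membered ring containing two adjacent nitrogens, a pyrazolidine, and has no formal charges. Going round the ring, the order is N1, N7, C4, C5, C8. N7 keeps its methyl group, N1 keeps its trifluoroacetyl group, and C5 keeps the varied group.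

The two barriers have the same kind of zero: the separated molecules; at 1.0 kcal/mol or less a gap counts as too close to call; one set of geometries, from B3LYP-D3(BJ)/def2-SVP, serves both levels; the kind of energy and the medium stay the same throughout: electronic energy, in the gas phase.

At B3LYP-D3(BJ)/def2-SVP one finds a barrier of 2.2 kcal/mol for the methylcarbamoyl member and of 6.5 kcal/mol for the cyclopropyl member; the methylcarbamoyl member's is the lower by 4.3 kcal/mol.

The barriers at B3LYP-D3(BJ)/def2-TZVP are 7.4 kcal/mol for the methylcarbamoyl member and 11.1 kcal/mol for the cyclopropyl member, a gap of 3.7 kcal/mol with the methylcarbamoyl member as the lower.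

Going from B3LYP-D3(BJ)/def2-SVP to B3LYP-D3(BJ)/def2-TZVP, the barrier of the methylcarbamoyl member moves by +5.2 kcal/mol, that of the cyclopropyl member by +4.6 kcal/mol; taken as the cyclopropyl member's barrier less the methylcarbamoyl member's, the gap is +4.3 kcal/mol at B3LYP-D3(BJ)/def2-SVP and +3.7 kcal/mol at B3LYP-D3(BJ)/def2-TZVP, a move of 0.6 kcal/mol.

Taking the counted pairs of the class together, 105 pairs of 134 reactions, 4.7 kcal/mol is the median size of a barrier's move and 0.4 kcal/mol that of a gap's; eight of ten gaps move by 0.8 kcal/mol or less; where the gap is called at B3LYP-D3(BJ)/def2-SVP, in 79 pairs, the order holds at B3LYP-D3(BJ)/def2-TZVP in 71, turns in 1 and is too close to call in 7; this pair is one of those counted.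

With a further pair of the class in view, the estimate of the gap at B3LYP-D3(BJ)/def2-TZVP is the gap at B3LYP-D3(BJ)/def2-SVP, to within 0.8 kcal/mol in eight cases of ten; a barrier by itself moves by 4.7 kcal/mol in the median, at least twice as far as a gap (0.4 kcal/mol); the 0.8 kcal/mol comes from the spread of the gaps' moves and says nothing of the error of either level.

Here the gap moves by 0.6 kcal/mol, which is within the allowance of 0.8 kcal/mol; the pair's order holds: the methylcarbamoyl member has the lower barrier at B3LYP-D3(BJ)/def2-SVP and at B3LYP-D3(BJ)/def2-TZVP.

How often such an estimate holds was counted on some computed cases of the class; for further cases it may hold less often.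

Each member's transition state is the exo one; the endo paths are not compared here.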